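In the step as drawn, `CO[C:2]1=[C:1](OC(C)=O)[C@@H:6]2CC[C@H:4]1[C:8]2=[O:9]>>CO[C:2]1=[CH:4]CC[CH:6]=[C:1]1OC(C)=O.[C-:8]#[O+:9]`, a methoxy group sits on C2 and an acetoxy group on C1, and these two carbons share the ring's carbon-carbon double bond. As drawn, from left to right, this step is a cheletropic loss of carbon monoxide from a cyclic ketone to a diene.

The reactant is a bridged bicyclic ketone. Its six-membered carbon ring runs from C1 to C2, on to C4, through two methylene groups to C6, and back to C1. C4 and C6 are the bridgehead carbons. Each bears one hydrogen, and each stands directly next to one of the substituted alkene carbons: C4 is joined to C2, the carbon with the methoxy group, and C6 is joined to C1, the carbon with the acetoxy group. The carbonyl carbon C8 spans C4 and C6 as a one-atom bridge, and O9 is the ketone oxygen on it.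

Two bonds break: C6-C8 and C4-C8. These are the only bonds that tie the carbonyl group to the ring, so C8 leaves with O9 as carbon monoxide, `[C-:8]#[O+:9]`, and C8-O9 rises from the double bond of the ketone to a triple bond. The ring that remains, `CO[C:2]1=[CH:4]CC[CH:6]=[C:1]1OC(C)=O`, is the diene: C6-C1 rises to a double bond, C2-C4 rises to a double bond, and C1-C2 drops to a single bond. C4 and C6 each keep their one hydrogen and now carry no bridge.

Gas phase, electronic energies, barriers from the reactant at its lowest located minimum; the geometries come from B3LYP-D3(BJ)/def2-SVP. At B3LYP-D3(BJ)/def2-SVP this step's barrier is 36.5 kcal/mol, at ωB97M-V/def2-TZVP 38.9 kcal/mol: a move by +2.4 kcal/mol. In its class, 378 steps computed alike, the same change comes to +2.5 kcal/mol in the median and to between +1.2 kcal/mol and +3.4 kcal/mol in eight of ten: this step lies inside that span. For a next step of this class computed alike: add the class's median to the barrier at B3LYP-D3(BJ)/def2-SVP and allow for 1.3 kcal/mol: so near the sum came to the barrier at ωB97M-V/def2-TZVP in eight of ten or more of these steps. This step's own sum, 39.0 kcal/mol, misses its barrier at ωB97M-V/def2-TZVP by 0.1 kcal/mol: within the allowance.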